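Groups at the reacting atoms, read off `C1C[N+:9]([O-:2])=[CH:5]C1.C/[CH:4]=[CH:8]/C>>C[C@@H:4]1[C@@H:5]2CCC[N:9]2[O:2][C@H:8]1C`: C5 carries one hydrogen and a ring methylene, N9 carries O2 and a ring methylene, and C4 and C8 each carry one methyl group and one hydrogen. As drawn, from left to right, this step is a 1,3-dipolar cycloaddition of a nitrone to an alkene. On the left stand two molecules. `[O-:2][N+:9]1=[CH:5]CCC1` is the nitrone, a five-membered ring of N9, C5 and three methylene carbons, with a formal plus charge on N9, a formal minus charge on O2 and a double bond between C5 and N9. `C/[CH:4]=[CH:8]/C` is the alkene, an open chain of four carbons with the double bond C4-C8 in the middle and its two methyl groups drawn trans. On the right stands one molecule, `C[C@H:4]1[C@H:8](C)[O:2][N:9]2CCC[C@@H:5]12`, a bicycle of two five-membered rings that share the C5-N9 bond. One ring is the carbon-and-nitrogen ring of the nitrone; the other holds C5, C4, C8, O2 and N9. C5-C4 forms and O2-C8 forms. C5-N9 drops to a single bond, and C4-C8 drops to a single bond. N9 and O2 carry no formal charge in this product. C4, C5 and C8 are stereocentres, each with its configuration drawn.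

The two levels differ in how the energy is computed, not in the structures: the geometries are those of B3LYP-D3(BJ)/def2-SVP; electronic energies in the gas phase are used throughout; reaction energies are differences between the separate, relaxed molecules of the two sides. At B3LYP/def2-SVP this step's reaction energy is -20.3 kcal/mol; at B3LYP-D3(BJ)/def2-SVP it is -28.3 kcal/mol; the shift is -8.0 kcal/mol. Over 482 counted steps of this class, the same change of level shifts the reaction energy by -7.4 kcal/mol in the median, by -9.0 kcal/mol to -6.1 kcal/mol in eight of ten; this step is among those counted and lies inside that span. Given a further step of the class, the estimate of the reaction energy at B3LYP-D3(BJ)/def2-SVP is the value at B3LYP/def2-SVP less 7.4 kcal/mol, give or take 1.6 kcal/mol (how far that span reaches from its median); it is the shift's spread that the margin measures: how near either level comes to the true value is another matter. For this step the rule yields -20.3 kcal/mol less 7.4 kcal/mol, that is -27.7 kcal/mol, against -28.3 kcal/mol at B3LYP-D3(BJ)/def2-SVP, 0.6 kcal/mol away, inside the margin.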